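What barrier does the step `CO/[CH:6]=[N:3]/[CH2:9]C>>CO[C-:6]=[N+:3]=[CH:9]C.[H][H]` have in two kinds of calculation, where does it stand in its class, and what is to be allowed for on a next step of that class? A methoxy group sits on C6 of `CO/[CH:6]=[N:3]/[CH2:9]C`, which also bears H6, and an ethyl group sits on N3, its methylene carbon C9 bearing H9, a second hydrogen and a methyl group. The class of this step gathers steps that start from one molecule, drawn from two public data sets and recomputed alike, in each of which, as here, a hydrogen-hydrogen bond forms, two carbon-hydrogen bonds break and a carbon-nitrogen single bond becomes a double bond. For the class it counts which bonds change and which of them share an atom, nothing else in the molecule; no member has more than 7 non-hydrogen atoms.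

The reactant is an open chain of six non-hydrogen atoms, and C6 is doubly bonded to N3. H6 and H9 stand on the two carbons attached to N3, one on each. C6-H6 breaks and C9-H9 breaks in the same step. H9-H6 forms, and the two hydrogen atoms leave as `[H][H]`, a molecule of its own. C9-N3 rises to a double bond. What is new in `C[CH:9]=[N+:3]=[C-:6]OC` is a nitrogen with two double bonds: N3 bears a formal positive charge between C6 and C9, C6 bears a formal negative charge and no hydrogen, and C9 bears one hydrogen and the methyl group. The two formal charges cancel, and the product is neutral overall.

Electronic energies in the gas phase, barriers from the minimum at the reactant end of the path; both levels on geometries from B3LYP-D3(BJ)/def2-SVP. 83.3 kcal/mol at M06-2X/def2-TZVP, 83.0 kcal/mol at ωB97M-V/def2-TZVP: this step's barrier moves by -0.3 kcal/mol between the two. Eight of ten of the 49 steps of its class computed alike show a move between -0.5 kcal/mol and +0.5 kcal/mol, with a median of +0.1 kcal/mol: this step lies inside that span. In the median the class hardly moves, by +0.1 kcal/mol: what matters is the allowance; the barrier at ωB97M-V/def2-TZVP of a next step computed alike is estimated by its barrier at M06-2X/def2-TZVP with the class's median added, give or take 0.6 kcal/mol: in the class itself that held for eight of ten or more of the steps. 0.3 kcal/mol is this step's miss with nothing added, 0.4 kcal/mol its miss with the median added (83.3 kcal/mol gives 83.4 kcal/mol, against 83.0 kcal/mol at ωB97M-V/def2-TZVP); the second is within the allowance; for this one step adding the median widens the miss. This step is one of the 49 steps counted.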